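`C[C:2](=[O:3])[C:5](C)(N)[C:4](C)=O`

Two bonds carry the change in this rearrangement: C4-O3 forms and C4-C5 breaks. In the starting compound `C[C:2](=[O:3])[C:5](C)(N)[C:4](C)=O`, the central carbon C5 bears a methyl group, an amino group and two acetyl groups. One acetyl group contains the carbonyl pair C2 and O3; the carbonyl carbon of its neighbour is C4. In the product `C/[C:2]([O:3][C:4](C)=O)=[C:5](/C)N` the acetyl group built on C4 has left C5 and is attached to O3, so that an ester stands where a ketone was. As drawn, C2-O3 drops to a single bond and C2-C5 rises to a double bond, and the amino group now sits on an alkene carbon. The whole step is `C[C:2](=[O:3])[C:5](C)(N)[C:4](C)=O>>C/[C:2]([O:3][C:4](C)=O)=[C:5](/C)N`.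

The four atoms C2, O3, C4 and C5 are all that take part, and at the saddle point they form a ring of four atoms. An acetyl group thus passes from carbon to oxygen across a single intervening atom, C2, within one molecule.

Two questions are open for a case of this kind. How high is the barrier for such a migration? And by how much does the answer move when the level of theory is changed while the structures are kept? A convention is needed for what comes next: barriers are counted from the minimum at the reactant end of the path; unless something else is named they are given in electronic energy, in the gas phase, at B3LYP-D3(BJ)/def2-SVP. The saddle point and the minima on either side of it were optimised at that level, and every other level enters as a single point on those structures.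

The natural place to begin is the geometry's own level, for which the calculation gives a barrier of 50.9 kcal/mol in electronic energy above the minimum at the reactant end of the path at B3LYP-D3(BJ)/def2-SVP in the gas phase. The two ends of the path are separated, according to the calculation, by a reaction energy in electronic energy between the minima at the two ends of the path at B3LYP-D3(BJ)/def2-SVP in the gas phase that comes to 0.3 kcal/mol.

What does the dispersion term contribute to this barrier? With the term left out, the calculation gives a barrier of 50.4 kcal/mol in electronic energy above the minimum at the reactant end of the path at B3LYP/def2-SVP//B3LYP-D3(BJ)/def2-SVP in the gas phase. Put as a difference, at B3LYP-D3(BJ)/def2-SVP, in electronic energy, the D3(BJ) dispersion term moves the barrier, counted from the minimum at the reactant end of the path, by 0.5 kcal/mol, which counts as about the same.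

The two remaining levels change both the density functional and the basis set, and what can be said of them concerns this saddle point alone. For the one taken up next, the calculation gives a barrier of 54.3 kcal/mol in electronic energy above the minimum at the reactant end of the path at M06-2X/def2-TZVP//B3LYP-D3(BJ)/def2-SVP in the gas phase. Here, set against B3LYP-D3(BJ)/def2-SVP, M06-2X/def2-TZVP//B3LYP-D3(BJ)/def2-SVP raises the barrier, counted from the minimum at the reactant end of the path, by 3.4 kcal/mol, both in electronic energy in the gas phase. For the two ends of the path it yields a reaction energy in electronic energy between the minima at the two ends of the path at M06-2X/def2-TZVP//B3LYP-D3(BJ)/def2-SVP in the gas phase that comes to -0.5 kcal/mol.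

The remaining level gives a barrier of 55.3 kcal/mol in electronic energy above the minimum at the reactant end of the path at ωB97M-V/def2-TZVP//B3LYP-D3(BJ)/def2-SVP in the gas phase, and it places the ends of the path apart by a reaction energy in electronic energy between the minima at the two ends of the path at ωB97M-V/def2-TZVP//B3LYP-D3(BJ)/def2-SVP in the gas phase that comes to 1.8 kcal/mol. As for the difference in the barrier, set against B3LYP-D3(BJ)/def2-SVP, ωB97M-V/def2-TZVP//B3LYP-D3(BJ)/def2-SVP raises the barrier, counted from the minimum at the reactant end of the path, by 4.4 kcal/mol, both in electronic energy in the gas phase.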